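The question: what path does `N#CC[C:6]1=[CH:1][C@H:4](c2ccccc2)[S:9](=O)(=O)[CH2:7]1>>N#CC[C:6](/[CH:1]=[CH:4]/c1ccccc1)=[CH2:7].O=[S:9]=O` follow, and how high is its barrier?

C4 bears a phenyl group and is bonded to S9. C7 is a methylene and is also bonded to S9, which carries two oxygens. C6 carries the cyanomethyl group and is joined to C7, and C1 links C6 to C4 with a double bond to C6. The ring of the reactant has five members. As drawn, C4-S9 and C7-S9 break, and S9 leaves with its two oxygens as `O=S=O`. C4-C1 rises to a double bond, C6-C7 rises to a double bond, and C1-C6 drops to a single bond. The diene `[CH2:7]=[C:6](/[CH:1]=[CH:4]/c1ccccc1)CC#N` keeps the phenyl group on C4 and the cyanomethyl group on C6. As drawn, from left to right, this step is a cheletropic loss of sulfur dioxide from a 3-sulfolene to a diene.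

From the structures one would expect a single pericyclic event. The forecaster reasoned that the step would pass through one transition state with no intermediate, and that the path would have one stage. The forecaster expected the phenyl group on C4 to delocalise the radical or partial charge developing there. C4-S9 should therefore stretch ahead of its partner and break first. The forecaster thought that C7 would lack such help as a plain methylene, and that C7-S9 would break later. The forecaster reasoned that an exothermic concerted fragmentation should have a central transition state. The phenyl group should also lower the barrier somewhat below that of the unsubstituted ring.

For the numbers below, energies are given in electronic energy at B3LYP-D3(BJ)/def2-SVP in the gas phase, unless something else is named, and a barrier is counted from the minimum at the reactant end of the path. Bond orders are Wiberg bond orders in the IAO basis. The blind forecast that the path would run in one stage holds: the path has a single stage.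

The bonds to watch are C4-S9 and C7-S9: 1% into the stretch of the path in which the bonds change, the electronic energy at B3LYP-D3(BJ)/def2-SVP in the gas phase stands at 5.2 kcal/mol above the minimum at the reactant end of the path; C4-S9 is 1.94 Å long (bond order 0.64), C7-S9 is 1.86 Å long (0.71).

Where does the transition state lie? The transition state lies at 56% of the stretch of the path in which the bonds change. The blind forecast that the transition state would be central holds: judged by how far the bond changes have come, the transition state is central.

The climb to that saddle point comes out as a barrier of 15.5 kcal/mol in electronic energy above the minimum at the reactant end of the path at B3LYP-D3(BJ)/def2-SVP in the gas phase, beside a barrier of 29.1 kcal/mol in electronic energy above the minimum at the reactant end of the path at ωB97M-V/def2-TZVP//B3LYP-D3(BJ)/def2-SVP in the gas phase. For the height of the climb, the blind forecast of 31.0 kcal/mol for the barrier in electronic energy above the minimum at the reactant end of the path at B3LYP-D3(BJ)/def2-SVP in the gas phase lies 15.5 kcal/mol over the calculated value.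

Do C4-S9 and C7-S9 change together or one after the other? C4-S9 reaches half of its change at 47% of the stretch of the path in which the bonds change, and C7-S9 reaches half of its change at 62% of that stretch. At the transition state, C7-S9 is less advanced than C4-S9. On the sequence of these two bond changes, the blind forecast that C4-S9 would change before C7-S9 along the path has the numbers leaning in its favour: they put C4-S9 ahead, though not by enough on every measure for a firm call.

Turning back to C4-S9 and C7-S9, 74% into the stretch of the path in which the bonds change, the electronic energy at B3LYP-D3(BJ)/def2-SVP in the gas phase stands at 12.4 kcal/mol above the minimum at the reactant end of the path; C4-S9 is 2.65 Å long (bond order 0.12), C7-S9 is 2.39 Å long (0.24).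

The point at 74% of that stretch is not the path's end: its energy stands 14.6 kcal/mol above the minimum at the product end of the path. The calculation gives a reaction energy in electronic energy between the minima at the two ends of the path at B3LYP-D3(BJ)/def2-SVP in the gas phase that comes to -2.2 kcal/mol. B3LYP-D3(BJ)/def2-SVP puts this step's reaction energy too low: on the same geometries ωB97M-V/def2-TZVP gives +10.9 kcal/mol. In electronic energy the step is therefore uphill, not downhill.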